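In `CC(C)(C)/[N:2]=[CH:9]/[C:1](C)=[C:6](/C)[CH3:8]>>CC(C)(C)[NH:2]/[CH:9]=[C:1](/C)[C:6](C)=[CH2:8]`, the H8-N2 bond forms and the H8-C8 bond breaks. H8 starts on C8, a methyl carbon joined to C6. C6 is doubly bonded to C1, C1 is singly bonded to C9, and C9 is doubly bonded to N2, which carries the tert-butyl group. C1 and C6 each also hold a methyl group of their own. The drawn product has the former H8 on N2 and a methylene end at C8. Along this chain, C8-C6 rises to a double bond and C1-C9 rises to a double bond, while C6-C1 drops to a single bond and C9-N2 drops to a single bond.

As drawn, from left to right, this step is a [1,5] sigmatropic shift of hydrogen from a methyl group, cis to the imine carbon and facing the lone pair of nitrogen, to the nitrogen of a 1-azadiene, giving a dienamine.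

How high is the saddle point that carries H8 between C8 and N2? From which starting point is that height counted? How does it read at other levels of theory, and does a surrounding continuum move it? Where does the step end in energy?

Energies are given in electronic energy at ωB97M-V/def2-TZVP//B3LYP-D3(BJ)/def2-SVP in the gas phase and a barrier is counted from the reactant at its lowest located minimum, unless something else is named. The computed saddle point carries a barrier of 27.5 kcal/mol in electronic energy above the reactant at its lowest located minimum at ωB97M-V/def2-TZVP//B3LYP-D3(BJ)/def2-SVP in the gas phase. The reactant end of the path offers a starting point of its own, and the count from there gives a barrier of 27.5 kcal/mol in electronic energy above the minimum at the reactant end of the path at ωB97M-V/def2-TZVP//B3LYP-D3(BJ)/def2-SVP in the gas phase.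

Now the level of theory. Level after level on the same structures (the saddle point and the minima on both sides, from B3LYP-D3(BJ)/def2-SVP), the barrier in electronic energy above the reactant at its lowest located minimum in the gas phase reads 23.5 kcal/mol at B3LYP-D3(BJ)/def2-SVP, 28.9 kcal/mol at M06-2X/6-31G(d), 27.1 kcal/mol at M06-2X/def2-TZVP and 27.5 kcal/mol at ωB97M-V/def2-TZVP. The geometries come from the first of these levels, so the shifts are counted against it. Going from B3LYP-D3(BJ)/def2-SVP to M06-2X/6-31G(d)//B3LYP-D3(BJ)/def2-SVP, in electronic energy in the gas phase, raises the barrier, counted from the reactant at its lowest located minimum, by 5.4 kcal/mol. With the triple-zeta basis of the same functional, going from B3LYP-D3(BJ)/def2-SVP to M06-2X/def2-TZVP//B3LYP-D3(BJ)/def2-SVP, in electronic energy in the gas phase, raises the barrier, counted from the reactant at its lowest located minimum, by 3.6 kcal/mol.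

The continuum models come next, each applied at the level of the geometries. Going from the gas phase to a conductor-like polarizable continuum model of acetonitrile at B3LYP-D3(BJ)/def2-SVP, in electronic energy, moves the barrier, counted from the reactant at its lowest located minimum, by 0.1 kcal/mol: the two values count as about the same. For the same solvent, going from the gas phase to the SMD (solvation model based on density) continuum model of acetonitrile at B3LYP-D3(BJ)/def2-SVP, in electronic energy, moves the barrier, counted from the reactant at its lowest located minimum, by 0.2 kcal/mol: the two values count as about the same. In the second solvent, going from the gas phase to a conductor-like polarizable continuum model of toluene at B3LYP-D3(BJ)/def2-SVP, in electronic energy, moves the barrier, counted from the reactant at its lowest located minimum, by 0.0 kcal/mol: the two values count as about the same. For that solvent as well, going from the gas phase to the SMD (solvation model based on density) continuum model of toluene at B3LYP-D3(BJ)/def2-SVP, in electronic energy, moves the barrier, counted from the reactant at its lowest located minimum, by 0.3 kcal/mol: the two values count as about the same.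

The step closes with a reaction energy that comes to 0.7 kcal/mol in electronic energy between the minima at the two ends of the path at B3LYP-D3(BJ)/def2-SVP in the gas phase. The step also has a reaction energy that comes to 0.8 kcal/mol in electronic energy between the minima at the two ends of the path at ωB97M-V/def2-TZVP//B3LYP-D3(BJ)/def2-SVP in the gas phase.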